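What do the drawn structures say before any energy is known? The reactant `C[C@H:7]([CH:2]=[CH2:6])[O:9][C:1](C)=[CH2:5]` holds an ether oxygen, O9, between two carbon frames. On one side O9 is bonded to C7, which bears a methyl group and the C2-C6 vinyl unit. On the other side it is bonded to C1, which bears a methyl group of its own and the methylene end C5. In the product `C/[CH:7]=[CH:2]\[CH2:6][CH2:5][C:1](C)=[O:9]` C5-C6 is a new bond and O9-C7 is lost. C1-O9 rises to a double bond and C7-C2 rises to a double bond, while C5-C1 drops to a single bond and C2-C6 drops to a single bond. The reacting atoms form a ring of six at the transition state, and its shape is a boat.

What would one expect from that alone? The forecaster reasoned that trading an ether linkage and a carbon-carbon double bond for a ketone carbonyl and a new carbon-carbon single bond should release energy. It thought that the methyl ketone and the internal alkene would each add some stability to the product. For the barrier, the forecaster reasoned that the methyl group on C7 should help the cleavage and that the methyl group on C1 should hold it back slightly. The forecaster expected the boat to cost extra through eclipsing between the two parts of the ring, and it expected a further cost from forming the cis alkene.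

Which convention has to be fixed before a number means anything? Here what follows is electronic energy at ωB97M-V/def2-TZVP on geometries from B3LYP-D3(BJ)/def2-SVP in the gas phase wherever nothing else is named, with each barrier counted from the reactant at its lowest located minimum. For the saddle point the calculation finds a 35.5 kcal/mol barrier in electronic energy above the reactant at its lowest located minimum at ωB97M-V/def2-TZVP//B3LYP-D3(BJ)/def2-SVP in the gas phase. On the height of the climb, the blind forecast of 32.0 kcal/mol for the barrier in electronic energy above the reactant at its lowest located minimum at ωB97M-V/def2-TZVP//B3LYP-D3(BJ)/def2-SVP in the gas phase lies 3.5 kcal/mol under the calculated value. The blind forecast of -18.0 kcal/mol for the reaction energy in electronic energy between the separate, relaxed molecules of the two sides at ωB97M-V/def2-TZVP//B3LYP-D3(BJ)/def2-SVP in the gas phase lies 0.9 kcal/mol over the calculated value and counts as a hit.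

What does the bare electronic energy leave out? Zero-point energy is the vibrational energy that a molecule keeps even in its lowest vibrational state. With that term included, going from electronic energy to electronic energy with zero-point energy at B3LYP-D3(BJ)/def2-SVP in the gas phase lowers the barrier, counted from the reactant at its lowest located minimum, by 1.2 kcal/mol. One kind further on, going from electronic energy to enthalpy at B3LYP-D3(BJ)/def2-SVP in the gas phase lowers the barrier, counted from the reactant at its lowest located minimum, by 1.6 kcal/mol. The next kind yields a 35.1 kcal/mol barrier in free energy (harmonic, 1 atm) above the reactant at its lowest located minimum at ωB97M-V/def2-TZVP//B3LYP-D3(BJ)/def2-SVP in the gas phase. How are the low modes treated, and does the standard state count? With the other treatment, going from electronic energy to free energy (low modes after Grimme, 1 atm) at B3LYP-D3(BJ)/def2-SVP in the gas phase moves the barrier, counted from the reactant at its lowest located minimum, by 0.7 kcal/mol, which counts as about the same, and at the other standard state going from electronic energy to free energy (low modes after Grimme, 1 M) at B3LYP-D3(BJ)/def2-SVP in the gas phase moves the barrier, counted from the reactant at its lowest located minimum, by 0.7 kcal/mol, which counts as about the same.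

From where else can the count start? Followed back along the path, the same saddle point stands as a 32.2 kcal/mol barrier in electronic energy above the minimum at the reactant end of the path at ωB97M-V/def2-TZVP//B3LYP-D3(BJ)/def2-SVP in the gas phase.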